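`N[C:4]1=[CH:1][CH2:7][C:3]1=O`

The ring to keep in view is the four-membered carbon ring of the reactant, made of C3, C4, C1 and C7, in `N[C:4]1=[CH:1][CH2:7][C:3]1=O>>N[C:4](=[C:3]=O)[CH:1]=[CH2:7]`. The class of this step gathers steps that start from one molecule, drawn from a public data set and recomputed at one level, in each of which, as here, a carbon-carbon bond breaks, two carbon-carbon single bonds become double bonds and a carbon-carbon double bond becomes a single bond. Membership goes by the changing bonds and by which of them share an atom, not by what else the molecule bears; the largest member has 10 non-hydrogen atoms.

The reactant is an aminocyclobutenone. C3 is the carbonyl carbon, with its oxygen doubly bonded. C4 is bonded to C3 and carries the amino group. C4-C1 is the ring double bond, and C1 bears one hydrogen. C7 is the ring methylene, with two hydrogens, bonded to both C1 and C3. In this step C7-C3 breaks, which opens the ring. C7-C1 rises to a double bond. C4-C1 drops to a single bond. C3-C4 rises to a double bond. At the saddle point the reacting atoms form a ring of four atoms. The product is an open-chain ketene: C3 now bears its oxygen and C4, each by a double bond, and C4 bears the amino group and a vinyl group. That vinyl group is new, made up of C1 with its one hydrogen and C7 as the methylene end.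

The two barriers are taken from the minimum at the reactant end of the path; one level serves throughout, B3LYP-D3(BJ)/def2-SVP in the gas phase, for geometries and harmonic frequencies too; in this class one molecule passes through the saddle point. The zero-point energy is the vibrational energy left at absolute zero; the saddle point's share less the starting point's is added to the electronic barrier. In electronic energy the barrier is 30.4 kcal/mol, with zero-point energy 28.7 kcal/mol: this step's correction comes to -1.7 kcal/mol. Over 35 counted steps of the class: a median correction of -1.6 kcal/mol, -2.1 kcal/mol to -1.2 kcal/mol for four in five; this step's correction lies inside that range. On a further step of the class take 1.6 kcal/mol off the electronic barrier and keep a margin of 0.5 kcal/mol: that held in at least four of five counted steps. Here: 28.8 kcal/mol with the median correction, 28.7 kcal/mol by the calculation: 0.1 kcal/mol apart, inside the margin.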